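What sits on the atoms that react? In `N#Cc1ccc([C:4](=[CH2:1])[N-:8][N+:3]#[C:7]c2ccccc2)cc1>>N#Cc1ccc([C:4]2=[N:8][N:3]=[C:7](c3ccccc3)[CH2:1]2)cc1`, the left side carries a phenyl group on C7 and, on C4, a benzene ring with a cyano group para to C4, while C1 is a methylene end joined to C4 by a double bond.

As drawn, from left to right, this step is a 1,5-electrocyclisation of an N-vinyl nitrile imine.

What is the molecule on the left? An open chain links C1, C4, N8, N3 and C7 in that order. N8 bears a formal negative charge and N3 a formal positive charge, and C7-N3 is drawn as a triple bond.

What is the molecule on the right? It is a neutral molecule with a new five-membered ring. The members of that ring are C1, C4, N8, N3 and C7, and both formal charges are gone.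

Which bonds are new, and which are gone? One bond is new: C7-C1 forms and closes the ring. No bond breaks.

Which drawn bond orders change? N8-C4 rises to a double bond. C4-C1 drops to a single bond. C7-N3, triple on the left, is double on the right.

What do the two ends of the new bond carry? C7 has two neighbours on the left, N3 and a phenyl carbon, and three on the right. C1 has three neighbours on the left, C4 and two hydrogens, and four on the right.

Each reaction energy is taken between the reactant and the product, each at its lowest located minimum; both levels are run on one set of geometries, from B3LYP-D3(BJ)/def2-SVP; electronic energies in the gas phase are used throughout.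

From B3LYP/def2-SVP to B3LYP-D3(BJ)/def2-SVP this step's reaction energy goes from -39.2 kcal/mol to -41.1 kcal/mol: the reaction energy shifts by -1.9 kcal/mol.

Over 133 counted steps of this class, the median shift is -1.5 kcal/mol and eight of ten fall between -2.1 kcal/mol and -0.7 kcal/mol; this step, one of those counted, lies inside that span.

On a further step of the class, the reaction energy at B3LYP-D3(BJ)/def2-SVP is estimated as the one at B3LYP/def2-SVP less 1.5 kcal/mol, give or take 0.8 kcal/mol, that span's farthest reach from its median; that margin is on the change of level alone.

This step by the rule: -39.2 kcal/mol less 1.5 kcal/mol comes to -40.7 kcal/mol; the value computed at B3LYP-D3(BJ)/def2-SVP is -41.1 kcal/mol; 0.4 kcal/mol apart, inside the margin. B3LYP-D3(BJ)/def2-SVP puts this step's reaction energy too high: on the same geometries ωB97M-V/def2-TZVP gives -51.3 kcal/mol.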